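Two bonds have to be made in `CCC[C:8](=[C:3]=[O:5])[C:4](C)=[O:6].C[CH:2]=[O:10]>>CCC[C:8]1=[C:4](C)[O:6][C@H:2](C)[O:10][C:3]1=[O:5]`: O6-C2 and C3-O10. As drawn, from left to right, this step is a [4+2] cycloaddition of an alpha-oxoketene with a carbonyl compound to a 1,3-dioxin-4-one.

Notes on who is who. The first partner, `CCC[C:8](=[C:3]=[O:5])[C:4](C)=[O:6]`, is the ketene. C3 is the ketene carbon that bears O5, and it is double-bonded to C8 on its other side. C8 is the substituted end of the ketene and carries two groups: a propyl chain and an acetyl group. The carbonyl of that acetyl group is C4 and O6, and C4 also bears a methyl group. Read along the atoms, O6, C4, C8 and C3 make a chain of four, with double bonds at O6-C4 and C8-C3 and a single bond at C4-C8. The second partner, `C[CH:2]=[O:10]`, is acetaldehyde. C2 is its carbonyl carbon, bearing one methyl group and one hydrogen, and O10 is its carbonyl oxygen.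

Now the account of the step. The two ends of the four-atom chain each pick up one end of the aldehyde carbonyl: O6 bonds to C2, and C3 bonds to O10. No atom pair comes apart in the drawing. What gives way is double-bond order. O6-C4 drops to a single bond, C8-C3 drops to a single bond, and C2-O10 drops to a single bond. C4-C8 rises to a double bond. C3-O5 is drawn double on both sides of the arrow, and in the product it is the carbonyl of the ring.

The product, `CCC[C:8]1=[C:4](C)[O:6][C@H:2](C)[O:10][C:3]1=[O:5]`, has a six-membered ring running C8, C4, O6, C2, O10, C3. Its ring double bond joins C4, with the methyl group from the acetyl end, to C8, with the propyl chain. C2 is now a ring carbon between O6 and O10, still bearing its methyl group and its hydrogen, and it is drawn as a stereocentre. C3 sits between C8 and O10 and keeps O5.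

A bond's progress is the share made of its change in Wiberg bond order from end to end of the path; the energies, electronic, in the gas phase, at B3LYP-D3(BJ)/def2-SVP, count from the complex of the two partners. 9.6 kcal/mol up to the saddle point, -26.2 kcal/mol from end to end of the path. The saddle point in numbers: O6-C2 2.21 Å (bond order 0.15) and C3-O10 2.08 Å (bond order 0.21). At the saddle point the two forming bonds have come 18% of their way on the mean; its class, 179 steps computed alike, has a median of 23%, with eight of ten from 17% to 31%: this step lies at the lower edge of that span, within a point of its end. Halved at the median of their reaction energies, -23.6 kcal/mol, these steps show a median of 21% at the saddle points of the more downhill half and of 26% in the other half: in this class the bonds have come less far at the saddle points of the more downhill steps; this step is of the more downhill half. From class to class: of the 167 classes computed alike, the third whose median reaction energies are the most downhill (-107.9 kcal/mol to -35.0 kcal/mol) has its classes' saddle points at a median of 26%, the middle third 39%, the third at the uphill end (-7.8 kcal/mol to +38.4 kcal/mol) 51%; this step's class, at -23.6 kcal/mol, is of the middle third; for related steps textbooks know this direction, the more downhill the earlier the saddle point, as the Hammond postulate. Within 8 points of the median of this step's class: there lie eight of ten or more of its steps, and so much a next step of the class has to allow for; less far the more downhill that next step is.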